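The forecaster thought that a ketene and an aldehyde would close a four-membered lactone ring in a thermal cycloaddition. Partner A is `C[C:5](=[C:4]=O)[Si](C)(C)C`, which bears C4 and C5, and partner B is `[O:1]=[CH:3]C(F)F`, which bears O1 and C3. Two bonds form, C5-C3 and C4-O1. C5-C4 drops to a single bond, and so does C3-O1. C5 carries a methyl group and a trimethylsilyl group, while C3 carries a difluoromethyl group and a hydrogen.

The forecaster reasoned that the central ketene carbon C4 would be strongly electrophilic and that a lone pair of O1 would bond to it readily. It expected C5-C3 to stay undeveloped, since the ketene terminus would have to rotate toward the aldehyde carbon. The forecaster argued that the difluoromethyl group would make C3 a good electrophile but would reduce the donor ability of O1. The size of the silicon group on C5 was thought to push the forming C5-C3 contact out to long distance. The forecaster reasoned that closing the ring onto a quaternary centre would raise the cost, and that uniting two partners would still exact a price in free energy above the encounter complex. The forecaster pictured a fairly well developed C4-O1 bond and a long C5-C3 distance at the transition state. The forecaster concluded that balancing this advanced carbon-oxygen bond against the undeveloped carbon-carbon bond would place the transition state centrally along the path.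

In the calculation, the path has a single stage, and its saddle point carries a single imaginary frequency of 627i cm-1. The ring of the product holds a C5-C3 distance of 1.55 Å at the product end of the path and a C4-O1 distance of 1.38 Å. On the carbon-carbon side, the calculation finds a C5-C3 distance of 1.98 Å at the transition state. The forecast of 2.35 Å for C5-C3 came out 0.37 Å too long. On the carbon-oxygen side, the optimised structure has a C4-O1 distance of 2.15 Å. The forecast of 1.75 Å for C4-O1 came out 0.40 Å too short.

Bond orders come next, and by bond order is meant the Wiberg bond order in the IAO basis, by charge the IAO charge, at B3LYP-D3(BJ)/def2-SVP. The forming bonds appear as C5-C3 with a bond order of 0.46 at the transition state and C4-O1 with a bond order of 0.20. The two drawn double bonds appear as C5-C4 with a bond order of 1.32 and C3-O1 with a bond order of 1.39. C5-C3 has covered 47% of the way to its product bond order, and C4-O1 has covered 19% of the way to its product bond order. On average the two forming bonds stand at 33% of their change in bond order. The blind forecast that the transition state would be central does not hold: the saddle point is early.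

Across the two molecules, partner A has given up 0.33 e of charge at the transition state, and partner B has taken up 0.33 e of charge at the transition state. At O1 the path starts with a charge of -0.35 e on O1 at the reactant end of the path and reaches a charge of -0.56 e on O1 at the transition state.

For the energies, barriers are counted from the complex of the two partners; unless something else is named they are given in free energy (harmonic, 1 atm), in the gas phase, at ωB97M-V/def2-TZVP//B3LYP-D3(BJ)/def2-SVP. A first breakdown of the climb comes from the distorted partners: the 16.8 kcal/mol of electronic energy to distort partner A, the 13.4 kcal/mol of electronic energy to distort partner B and the electronic interaction energy of -9.7 kcal/mol between them add up to the barrier of 20.5 kcal/mol in electronic energy above the separated molecules at B3LYP-D3(BJ)/def2-SVP in the gas phase. Between the two ends, the calculation has a -21.5 kcal/mol reaction energy in free energy (harmonic, 1 atm) between the minima at the two ends of the path at ωB97M-V/def2-TZVP//B3LYP-D3(BJ)/def2-SVP in the gas phase. The height of the step comes out as a barrier of 30.0 kcal/mol in free energy (harmonic, 1 atm) above the complex of the two partners at ωB97M-V/def2-TZVP//B3LYP-D3(BJ)/def2-SVP in the gas phase. The blind forecast of 29.0 kcal/mol for the barrier in free energy (harmonic, 1 atm) above the complex of the two partners at ωB97M-V/def2-TZVP//B3LYP-D3(BJ)/def2-SVP in the gas phase came out 1.0 kcal/mol too low, which counts as a hit.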